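`C=C[N:4]=[N+:7]=[N-:9].C1COC(C[C:8]#[CH:6])O1`

An ethenyl group sits on N4 of the azide `C=C[N:4]=[N+:7]=[N-:9]`, and a methylene group sits on C8 of the terminal alkyne `C1COC(C[C:8]#[CH:6])O1`; the product side holds the single molecule `C=C[n:4]1[n:7][n:9][cH:6][c:8]1CC1OCCO1`. As drawn, from left to right, this step is a 1,3-dipolar cycloaddition of an azide to an alkyne. The azide is a chain of three nitrogens, N4, N7 and N9, drawn with a formal positive charge on N7 and a formal negative charge on N9. In the alkyne, C6 is the terminal carbon and bears a hydrogen, while C8 links the triple bond to the methylene group. That methylene group leads to the acetal carbon of a dioxolane, a carbon flanked by both ring oxygens. This ring has five members. On the product side two bonds are new: N4-C8 forms and N9-C6 forms. They close a neutral triazole ring of N4, N7, N9, C6 and C8. No connection between two atoms is gone; the triple bond C8-C6 and the double bonds N4-N7 and N7-N9 stand as ring bonds of the triazole. The ethenyl group and the methylene group occupy neighbouring ring atoms. By reaction energy is meant the difference between the separate, relaxed molecules of the two sides; both levels are run on one set of geometries, from B3LYP-D3(BJ)/def2-SVP; electronic energies in the gas phase are used throughout. This step's reaction energy is -70.9 kcal/mol at M06-2X/def2-TZVP and -74.3 kcal/mol at ωB97M-V/def2-TZVP; that is a shift of -3.4 kcal/mol. Among the 427 steps counted for this class, the shift has its median at -3.5 kcal/mol; -4.5 kcal/mol to -3.1 kcal/mol holds eight of ten; this step, one of those counted, lies inside that span. For a further step in this class, its reaction energy at M06-2X/def2-TZVP less 3.5 kcal/mol stands for the one at ωB97M-V/def2-TZVP; 1.0 kcal/mol is the margin, as far as that span reaches from the median; such a margin covers the move from one level to the other and says nothing of the error left at the second. Worked on this step, -70.9 kcal/mol less 3.5 kcal/mol makes -74.4 kcal/mol, where ωB97M-V/def2-TZVP gives -74.3 kcal/mol, 0.1 kcal/mol away, inside the margin.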